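`O=[S@@:6]1[CH2:2][CH:7]=[CH:4][CH2:3][O:8]1>>O=[S:6]=[O:8].[CH2:2]=[CH:7][CH:4]=[CH2:3]`

`O=[S@@:6]1[CH2:2][C:7](c2ccco2)=[CH:4][CH2:3][O:8]1>>O=[S:6]=[O:8].c1coc([C:7](=[CH2:2])[CH:4]=[CH2:3])c1`

One class holds both reactions shown: taken from left to right as drawn, either one is a retro-hetero-Diels-Alder loss of sulfur dioxide from a sultine to a diene.

The hydrogen member and the 2-furyl member share one frame. On the left-hand side of each stands a single six-membered ring, linked in the sequence S6, C2, C7, C4, C3, O8, with a second oxygen doubly bonded to S6 and a double bond between C7 and C4. On the right-hand side of each stand two separate molecules: sulfur dioxide, built from S6, O8 and that second oxygen, and an open-chain diene, built from C2, C7, C4 and C3. The bonds that are gone are the same in both: C2-S6 breaks and C3-O8 breaks. C2-C7 rises to a double bond, C4-C3 rises to a double bond, O8-S6 rises to a double bond, and C7-C4 drops to a single bond. One group differs. The hydrogen member carries hydrogen on C7; the 2-furyl member carries a 2-furyl group on C7. On the left-hand side, that group sits on a carbon of the ring double bond, next to C2, the carbon bonded to S6. On the right-hand side, it sits on the inner diene carbon C7, between C2 and C4. On both sides, C3 lies two bonds from C7.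

The four reaction energies are electronic energies, computed for the gas phase; one definition serves both members: right-hand side less left-hand side, taken between the separate, relaxed molecules of the two sides; the four numbers rest on the structures optimised at B3LYP-D3(BJ)/def2-SVP; two reaction energies within 1.0 kcal/mol of each other are too close to call; otherwise the more negative one is named as the lower. Taken at B3LYP-D3(BJ)/def2-SVP, the reaction energy is 14.4 kcal/mol in the hydrogen member's case and 18.5 kcal/mol in the 2-furyl member's; the difference comes to 4.1 kcal/mol, and the lower value belongs to the hydrogen member. The reaction energies at ωB97M-V/def2-TZVP are 8.8 kcal/mol (the hydrogen member) and 12.0 kcal/mol (the 2-furyl member); the two differ by 3.2 kcal/mol, with the hydrogen member the lower. The 2-furyl member's reaction energy less the hydrogen member's equals the energy of an exchange on paper, in which the 2-furyl member's reaction runs forwards and the hydrogen member's backwards. From B3LYP-D3(BJ)/def2-SVP to ωB97M-V/def2-TZVP, -5.6 kcal/mol is the shift of the hydrogen member's reaction energy and -6.5 kcal/mol that of the 2-furyl member's; with its sign, the difference is +4.1 kcal/mol before and +3.2 kcal/mol after the change, 0.9 kcal/mol apart. Within the class (240 counted pairs from 221 reactions), 0.4 kcal/mol is the median size of a difference's change, 5.6 kcal/mol that of a reaction energy's shift; in eight pairs out of ten the change is 1.4 kcal/mol or less; of 132 pairs with a lower member at B3LYP-D3(BJ)/def2-SVP, that member is still the lower at ωB97M-V/def2-TZVP in 105, the other one in none, and the call is too close in 27; that count includes this pair. For one more pair from the class, the difference at B3LYP-D3(BJ)/def2-SVP serves as the estimate at ωB97M-V/def2-TZVP, to within 1.4 kcal/mol eight times out of ten; in 105 of the 132 ranked pairs the lower member stays the same; the 0.4 kcal/mol of a difference compares with 5.6 kcal/mol for a reaction energy on its own: at least double; whether either level is right in itself, these counts do not say. This pair: a change of 0.9 kcal/mol in the difference, within the 1.4 kcal/mol that covers eight pairs in ten; at B3LYP-D3(BJ)/def2-SVP as at ωB97M-V/def2-TZVP, the lower reaction energy belongs to the hydrogen member.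

How often such an estimate holds was counted on some computed cases of the class; for further cases it may hold less often.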